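`COC[N@@H+:3](C)[BH3-:5].O=[C:1]=[O:4]`

In the amine borane, the nitrogen N3 carries a methyl group, a methoxymethyl group, the hydrogen H3 and the boron B5. B5 carries H5 and two other hydrogens, and as drawn N3 bears a positive and B5 a negative formal charge. Its partner is carbon dioxide, whose central carbon C1 is doubly bonded to two oxygens, O4 among them. The two hydrogens that move therefore start on neighbouring atoms, and the two atoms that receive them are also neighbours. The step as drawn is `COC[N@@H+:3](C)[BH3-:5].O=[C:1]=[O:4]>>COC[N:3](C)[BH2:5].O=[CH:1][OH:4]`. As drawn, from left to right, this step is a transfer of two hydrogens from an amine borane to carbon dioxide. Two bonds break, H3-N3 and B5-H5, and two form, H3-O4 and H5-C1. C1-O4 drops to a single bond, while the other oxygen on C1 stays doubly bonded. On the right, N3 and B5 carry no formal charge.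

How high is the saddle point of this step? How far does that height differ from one level of theory to another, and what happens to the reaction energy? The saddle point and the minima on both sides were optimised at B3LYP-D3(BJ)/def2-SVP, and each other level named here is a single point on those geometries. The level is B3LYP-D3(BJ)/def2-SVP in the gas phase, the energies are given in electronic energy and a barrier is counted from the separated molecules, unless something else is named. The calculation gives a barrier that comes to 16.1 kcal/mol in electronic energy above the separated molecules at B3LYP-D3(BJ)/def2-SVP in the gas phase, alongside a reaction energy of -0.5 kcal/mol in electronic energy between the separate, relaxed molecules of the two sides at B3LYP-D3(BJ)/def2-SVP in the gas phase.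

Two other levels differ from this one in the basis set alone. The next single point brings a barrier that comes to 18.6 kcal/mol in electronic energy above the separated molecules at B3LYP-D3(BJ)/6-31G(d)//B3LYP-D3(BJ)/def2-SVP in the gas phase, with a reaction energy of -0.1 kcal/mol in electronic energy between the separate, relaxed molecules of the two sides at B3LYP-D3(BJ)/6-31G(d)//B3LYP-D3(BJ)/def2-SVP in the gas phase. For this saddle point, going from B3LYP-D3(BJ)/def2-SVP to B3LYP-D3(BJ)/6-31G(d)//B3LYP-D3(BJ)/def2-SVP, in electronic energy in the gas phase, raises the barrier, counted from the separated molecules, by 2.5 kcal/mol. The second basis set yields a barrier that comes to 20.5 kcal/mol in electronic energy above the separated molecules at B3LYP-D3(BJ)/def2-TZVP//B3LYP-D3(BJ)/def2-SVP in the gas phase, paired with a reaction energy of 0.1 kcal/mol in electronic energy between the separate, relaxed molecules of the two sides at B3LYP-D3(BJ)/def2-TZVP//B3LYP-D3(BJ)/def2-SVP in the gas phase. In this case, going from B3LYP-D3(BJ)/def2-SVP to B3LYP-D3(BJ)/def2-TZVP//B3LYP-D3(BJ)/def2-SVP, in electronic energy in the gas phase, raises the barrier, counted from the separated molecules, by 4.4 kcal/mol.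

What do the three remaining levels give, each with a different functional on the same geometries? One of them yields a barrier that comes to 22.6 kcal/mol in electronic energy above the separated molecules at M06-2X/def2-TZVP//B3LYP-D3(BJ)/def2-SVP in the gas phase, next to a reaction energy of -1.3 kcal/mol in electronic energy between the separate, relaxed molecules of the two sides at M06-2X/def2-TZVP//B3LYP-D3(BJ)/def2-SVP in the gas phase. As a shift, going from B3LYP-D3(BJ)/def2-SVP to M06-2X/def2-TZVP//B3LYP-D3(BJ)/def2-SVP, in electronic energy in the gas phase, raises the barrier, counted from the separated molecules, by 6.5 kcal/mol. The next single point brings a barrier that comes to 18.6 kcal/mol in electronic energy above the separated molecules at PBE0-D3(BJ)/def2-TZVP//B3LYP-D3(BJ)/def2-SVP in the gas phase, with a reaction energy of 0.9 kcal/mol in electronic energy between the separate, relaxed molecules of the two sides at PBE0-D3(BJ)/def2-TZVP//B3LYP-D3(BJ)/def2-SVP in the gas phase. Here, going from B3LYP-D3(BJ)/def2-SVP to PBE0-D3(BJ)/def2-TZVP//B3LYP-D3(BJ)/def2-SVP, in electronic energy in the gas phase, raises the barrier, counted from the separated molecules, by 2.5 kcal/mol. The remaining level gives a barrier that comes to 24.1 kcal/mol in electronic energy above the separated molecules at ωB97M-V/def2-TZVP//B3LYP-D3(BJ)/def2-SVP in the gas phase, alongside a reaction energy of 0.1 kcal/mol in electronic energy between the separate, relaxed molecules of the two sides at ωB97M-V/def2-TZVP//B3LYP-D3(BJ)/def2-SVP in the gas phase. For this same saddle point, going from B3LYP-D3(BJ)/def2-SVP to ωB97M-V/def2-TZVP//B3LYP-D3(BJ)/def2-SVP, in electronic energy in the gas phase, raises the barrier, counted from the separated molecules, by 8.0 kcal/mol.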